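Which groups sit on the reacting atoms, and what has to be known about them before any energy is quoted? The step is drawn as `C=C/[CH:7]=[C:2](N(C)C(C)=O)\[CH:9]=[CH:1]/[CH3:6]>>C=C[CH2:7]/[C:2](N(C)C(C)=O)=[CH:9]\[CH:1]=[CH2:6]`. C6 is the carbon of a methyl group, bearing H6 and joined to C1. C1 is double-bonded to C9, C9 is joined to C2, and C2 is double-bonded to C7. C2 carries the amide nitrogen, which also bears a methyl group and an acetyl group. C7 carries a vinyl group. H6-C6 breaks and H6-C7 forms. C6-C1 rises to a double bond and C9-C2 rises to a double bond; C1-C9 drops to a single bond and C2-C7 drops to a single bond. As drawn, from left to right, this step is a [1,5]-sigmatropic hydrogen shift.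

How high should the climb be, judged from the structures alone? The forecaster judged a shift from a methyl group onto such a carbon to be a well-behaved process. The forecaster reasoned that the amide nitrogen on C2 would have a small effect on the barrier. It thought the vinyl group on C7 would lower the barrier slightly. And where should the step end? The forecaster reasoned that trading a conjugated triene for a conjugated diene and an isolated vinyl group would cost energy. It expected the change from an internal alkene to a terminal one to cost energy as well. It expected relief around the cis alkene and the amide to repay part of that cost. The product was thought to end above the reactant.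

A height needs a convention before it means anything: unless the sentence names something else, read every energy as electronic energy at ωB97M-V/def2-TZVP on geometries from B3LYP-D3(BJ)/def2-SVP in the gas phase and every barrier as measured from the reactant at its lowest located minimum. The calculation then arrives at a 39.0 kcal/mol barrier at ωB97M-V/def2-TZVP//B3LYP-D3(BJ)/def2-SVP in the gas phase, in electronic energy, above the reactant at its lowest located minimum. The blind forecast of 34.0 kcal/mol for the barrier in electronic energy above the reactant at its lowest located minimum at ωB97M-V/def2-TZVP//B3LYP-D3(BJ)/def2-SVP in the gas phase came out 5.0 kcal/mol too low.

Is the bare electronic figure the one to quote? The vibrations enter first, and with them comes a 36.3 kcal/mol barrier at ωB97M-V/def2-TZVP//B3LYP-D3(BJ)/def2-SVP in the gas phase, in electronic energy with zero-point energy, above the reactant at its lowest located minimum. Next comes a 35.3 kcal/mol barrier at ωB97M-V/def2-TZVP//B3LYP-D3(BJ)/def2-SVP in the gas phase, in enthalpy, above the reactant at its lowest located minimum. The step to free energy brings a 38.6 kcal/mol barrier at ωB97M-V/def2-TZVP//B3LYP-D3(BJ)/def2-SVP in the gas phase, in free energy (harmonic, 1 atm), above the reactant at its lowest located minimum. But how are the soft vibrations handled? The treatment of low modes after Grimme gives each vibration an entropy between that of a harmonic oscillator and that of a free rotor, the closer to the rotor the softer the vibration, while zero-point energy and enthalpy stay harmonic. That treatment leads to a 37.8 kcal/mol barrier at ωB97M-V/def2-TZVP//B3LYP-D3(BJ)/def2-SVP in the gas phase, in free energy (low modes after Grimme, 1 atm), above the reactant at its lowest located minimum. Does the standard state count for anything? The harmonic route there reaches a 38.6 kcal/mol barrier at ωB97M-V/def2-TZVP//B3LYP-D3(BJ)/def2-SVP in the gas phase, in free energy (harmonic, 1 M), above the reactant at its lowest located minimum. The route with the low-mode treatment reaches a 37.8 kcal/mol barrier at ωB97M-V/def2-TZVP//B3LYP-D3(BJ)/def2-SVP in the gas phase, in free energy (low modes after Grimme, 1 M), above the reactant at its lowest located minimum.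

From where is the climb counted? The path has a starting point of its own, the minimum at its reactant end, and from there the calculation holds a 35.6 kcal/mol barrier at ωB97M-V/def2-TZVP//B3LYP-D3(BJ)/def2-SVP in the gas phase, in electronic energy, above the minimum at the reactant end of the path.

Where does the step lead? The two ends of the path show a reaction energy of 6.3 kcal/mol at ωB97M-V/def2-TZVP//B3LYP-D3(BJ)/def2-SVP in the gas phase, in electronic energy, between the minima at the two ends of the path. The geometry method gives a reaction energy of 7.2 kcal/mol at B3LYP-D3(BJ)/def2-SVP in the gas phase, in electronic energy, between the minima at the two ends of the path. The calculation also finds a reaction energy of 3.3 kcal/mol at ωB97M-V/def2-TZVP//B3LYP-D3(BJ)/def2-SVP in the gas phase, in electronic energy, between the reactant and the product, each at its lowest located minimum. The blind forecast of 4.0 kcal/mol for the reaction energy in electronic energy between the reactant and the product, each at its lowest located minimum at ωB97M-V/def2-TZVP//B3LYP-D3(BJ)/def2-SVP in the gas phase came out 0.7 kcal/mol too high, which counts as a hit.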